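Two bonds have to be made in `CCOC(=O)[C:2]#[N+:1][S-:5].CC(C)(C)[C:9]#[CH:7]>>CCOC(=O)[c:2]1[n:1][s:5][cH:7][c:9]1C(C)(C)C`: C2-C9 and S5-C7. None has to be broken. C2-N1 and C9-C7 are each drawn as a triple bond on the left and as a ring bond on the right, and the two atoms of each pair stay joined.

As drawn, from left to right, this step is a 1,3-dipolar cycloaddition of a nitrile sulfide to an alkyne.

Take stock of the parts the way you would before weighing anything out. The first reactant is a short chain: the ethyl ester group sits on C2, C2 is triple-bonded to N1, and N1 carries S5 at the end. As drawn, N1 has a formal plus charge and S5 a formal minus charge. The alkyne has a hydrogen on C7 and a tert-butyl group on C9. Now read the labels across the arrow. C2, which carries the ester group, ends up joined to C9, which carries the tert-butyl group. S5 ends up joined to C7, which carries the hydrogen. The molecule on the right has a five-membered ring. The ester group and the tert-butyl group stand on neighbouring ring carbons, and the one ring hydrogen stands on the carbon next to sulfur.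

That much comes straight from the drawing. What it leaves open is how the energy runs and how the two new bonds share the work. Two conventions apply to all the figures that come next. Barriers are counted from the complex of the two partners; unless something else is named they are given in electronic energy, in the gas phase, at B3LYP-D3(BJ)/def2-SVP. By bond order is meant the Wiberg bond order in the IAO basis.

Keep an eye on the gaps C2-C9 and S5-C7: at 2% of the stretch of the path in which the bonds change the electronic energy at B3LYP-D3(BJ)/def2-SVP in the gas phase is 11.1 kcal/mol above the complex of the two partners, with C2-C9 at 2.72 Å (bond order 0.06), S5-C7 at 2.86 Å (0.08).

Where does the transition state lie? The transition state lies at 25% of the stretch of the path in which the bonds change. Judged by how far the bond changes have come, the transition state is early.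

How high does the climb go? The calculation gives a barrier of 15.3 kcal/mol in electronic energy above the complex of the two partners at B3LYP-D3(BJ)/def2-SVP in the gas phase. Beside it stands a barrier of 16.5 kcal/mol in electronic energy above the complex of the two partners at ωB97M-V/def2-TZVP//B3LYP-D3(BJ)/def2-SVP in the gas phase.

Do C2-C9 and S5-C7 change together or one after the other? At the transition state, S5-C7 and C2-C9 are about equally far along. Bond by bond, C2-C9 is half changed at 49% of the stretch of the path in which the bonds change, and S5-C7 is half changed at 48% of that stretch. For the whole path, the path has a single stage.

Back to the same two pairs of atoms, C2-C9 and S5-C7: at 76% of the stretch of the path in which the bonds change the electronic energy at B3LYP-D3(BJ)/def2-SVP in the gas phase is 32.1 kcal/mol below the complex of the two partners, with C2-C9 at 1.67 Å (bond order 0.99), S5-C7 at 2.13 Å (0.94).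

The point at 76% of that stretch is not the path's end: its energy stands 43.3 kcal/mol above the minimum at the product end of the path. The calculation gives a reaction energy in electronic energy between the minima at the two ends of the path at B3LYP-D3(BJ)/def2-SVP in the gas phase that comes to -75.4 kcal/mol. On the same geometries the more reliable ωB97M-V/def2-TZVP gives this step a reaction energy of -85.1 kcal/mol.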